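You asked me: how high is the barrier of this step, and what does the number depend on?

Let us start with what sits on the reacting atoms in `CC/[CH:1]=[N+:9](/C)[O-:2].C[C:8](C(F)F)=[CH2:7]>>CC[C@@H:1]1[N:9](C)[O:2][CH2:7][C@:8]1(C)C(F)F`. C1 carries an ethyl group and one hydrogen, and it is double-bonded to N9. That nitrogen bears a formal positive charge, a methyl group and O2, which bears the formal negative charge. On the alkene, C8 carries a methyl group and a difluoromethyl group, while C7 is a methylene end. As drawn, from left to right, this step is a 1,3-dipolar cycloaddition of a nitrone to an alkene. Bonds C1-C8 and O2-C7 form. C1-N9 and C8-C7 each drop to a single bond, and a ring of five atoms closes in `CC[C@@H]1N(C)OC[C@]1(C)C(F)F`. The saddle point we follow here is the endo one. Endo and exo go by the alkene's methyl group here, and not by its difluoromethyl group.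

Now try to estimate before looking at any result. The forecaster reasoned that bonding a nitrone carbon with its ethyl group to a fully substituted alkene carbon would cost something at the transition state. It expected a barrier above that of a simple nitrone with a monosubstituted alkene. It also judged the alkene to lack any strongly activating group. For the overall energy, the forecaster reasoned that two pi bonds would become two sigma bonds in a new five-membered ring. The forecaster expected a clearly exothermic step, though the quaternary centre in the product should temper this.

Before any value means anything, we have to fix what it refers to: unless something else is named, an energy here is an electronic energy at ωB97M-V/def2-TZVP on geometries from B3LYP-D3(BJ)/def2-SVP in the gas phase and a barrier is counted from the separated molecules. On that convention the climb comes to a 17.0 kcal/mol barrier at ωB97M-V/def2-TZVP//B3LYP-D3(BJ)/def2-SVP in the gas phase, in electronic energy, above the separated molecules. The blind forecast of 17.0 kcal/mol for the barrier in electronic energy above the separated molecules at ωB97M-V/def2-TZVP//B3LYP-D3(BJ)/def2-SVP in the gas phase proved exactly right, which counts as a hit.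

Next, ask where the count starts. The two partners can also form a complex, the minimum at the reactant end of the path. Taking that as the zero yields a 22.5 kcal/mol barrier at ωB97M-V/def2-TZVP//B3LYP-D3(BJ)/def2-SVP in the gas phase, in electronic energy, above the complex of the two partners. The two zeros can also be compared at the level of the geometries themselves. Counted from the complex of the two partners the barrier in electronic energy at B3LYP-D3(BJ)/def2-SVP in the gas phase is 7.8 kcal/mol higher than counted from the separated molecules. One caution: in a basis of this size each partner borrows the other's basis functions once the two are close, which lowers the complex and the transition state by a few kcal/mol against the separated molecules (basis-set superposition).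

Now keep the geometries and change the method. Side by side, on the geometries optimised at B3LYP-D3(BJ)/def2-SVP, the saddle point's and those of the minima on both sides, the barrier in electronic energy above the separated molecules in the gas phase comes to 10.9 kcal/mol at B3LYP-D3(BJ)/def2-SVP, 10.6 kcal/mol at B3LYP-D3(BJ)/6-31G(d), 16.8 kcal/mol at ωB97X-D/6-311+G(d,p) and 17.0 kcal/mol at ωB97M-V/def2-TZVP. Set against the geometry's own level, from B3LYP-D3(BJ)/def2-SVP to B3LYP-D3(BJ)/6-31G(d)//B3LYP-D3(BJ)/def2-SVP the barrier, counted from the separated molecules, moves by 0.3 kcal/mol: the two values count as about the same; both barriers are in electronic energy in the gas phase. On the same comparison, from B3LYP-D3(BJ)/def2-SVP to ωB97X-D/6-311+G(d,p)//B3LYP-D3(BJ)/def2-SVP the barrier, counted from the separated molecules, rises by 5.9 kcal/mol; both barriers are in electronic energy in the gas phase.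

Last comes the medium, and the first solvent is treated with two models: going from the gas phase to a conductor-like polarizable continuum model of acetonitrile at B3LYP-D3(BJ)/def2-SVP, in electronic energy, raises the barrier, counted from the separated molecules, by 3.0 kcal/mol, and going from the gas phase to the SMD (solvation model based on density) continuum model of acetonitrile at B3LYP-D3(BJ)/def2-SVP, in electronic energy, raises the barrier, counted from the separated molecules, by 2.3 kcal/mol. The second solvent comes next: going from the gas phase to a conductor-like polarizable continuum model of toluene at B3LYP-D3(BJ)/def2-SVP, in electronic energy, raises the barrier, counted from the separated molecules, by 1.6 kcal/mol, and going from the gas phase to the SMD (solvation model based on density) continuum model of toluene at B3LYP-D3(BJ)/def2-SVP, in electronic energy, raises the barrier, counted from the separated molecules, by 1.7 kcal/mol.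

So where does the step lead? The calculation finds a -29.3 kcal/mol reaction energy at ωB97M-V/def2-TZVP//B3LYP-D3(BJ)/def2-SVP in the gas phase, in electronic energy, between the separate, relaxed molecules of the two sides. As for that overall energy, the blind forecast of -26.0 kcal/mol for the reaction energy in electronic energy between the separate, relaxed molecules of the two sides at ωB97M-V/def2-TZVP//B3LYP-D3(BJ)/def2-SVP in the gas phase proved 3.3 kcal/mol too high. The path shows a -23.4 kcal/mol reaction energy at ωB97M-V/def2-TZVP//B3LYP-D3(BJ)/def2-SVP in the gas phase, in electronic energy, between the minima at the two ends of the path. Its geometry level shows a -18.3 kcal/mol reaction energy at B3LYP-D3(BJ)/def2-SVP in the gas phase, in electronic energy, between the minima at the two ends of the path.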